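Reading this as someone who makes such rings, I look at what hangs on each reacting atom. In one partner, `CC[C:4]#[N+:3][O-:1]`, C4 carries an ethyl group and is triple-bonded to N3. N3 bears the formal positive charge and is tied to O1, which bears the formal negative charge. In the other partner, `CS/[CH:9]=[CH:7]/C`, the double bond runs between C9 and C7. C9 carries a methylthio group and one hydrogen, and C7 carries a methyl group and one hydrogen. The change as drawn is `CC[C:4]#[N+:3][O-:1].CS/[CH:9]=[CH:7]/C>>CC[C:4]1=[N:3][O:1][C@H:7](C)[C@H:9]1SC`. As drawn, from left to right, this step is a 1,3-dipolar cycloaddition of a nitrile oxide to an alkene.

Two bonds form, C4-C9 and O1-C7. So the carbon with the sulfur on it goes to the carbon with the ethyl group, and the carbon with the methyl group goes to the oxygen. The product ring has five atoms: C4, N3, O1, C7 and C9. It holds the ethyl group on C4, the methyl group on C7 and the methylthio group on C9. In the drawing, C9-C7 drops to a single bond and C4-N3 ends as a double bond inside the ring.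

What I want from the calculation is a height for this step and a place for its top along the path. For all that comes next, energies are given in electronic energy at B3LYP-D3(BJ)/def2-SVP in the gas phase and a barrier is counted from the complex of the two partners, unless something else is named. Also, the bond orders are of Wiberg's kind, in the IAO basis.

The pairs of atoms to watch are C4 with C9 and O1 with C7. 26% into the stretch of the path in which the bonds change, the electronic energy at B3LYP-D3(BJ)/def2-SVP in the gas phase stands at 17.7 kcal/mol above the complex of the two partners; C4-C9 is 2.26 Å long (bond order 0.23), O1-C7 is 2.38 Å long (0.17).

Where does the transition state lie? 33% of the stretch of the path in which the bonds change lies before the transition state.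

How far have the two new bonds come there? The two forming bonds have made 28% of their change in bond order at the transition state, on average: by that measure (under 40% early, over 60% late) it is early; where it lies on the way, in per cent of the stretch, is another measure.

How high is the top? The calculation finds a barrier that comes to 18.2 kcal/mol above the complex of the two partners, in electronic energy at B3LYP-D3(BJ)/def2-SVP in the gas phase. Beside it stands a barrier that comes to 20.9 kcal/mol above the complex of the two partners, in electronic energy at ωB97M-V/def2-TZVP//B3LYP-D3(BJ)/def2-SVP in the gas phase.

Along the path the bonds change in one stage.

Now look again at the new bonds C4-C9 and O1-C7, on the far side of the top. 52% into the stretch of the path in which the bonds change, the electronic energy at B3LYP-D3(BJ)/def2-SVP in the gas phase stands at 12.7 kcal/mol above the complex of the two partners; C4-C9 is 1.95 Å long (bond order 0.61), O1-C7 is 2.15 Å long (0.44). The point at 52% of that stretch is not the path's end: its energy stands 48.8 kcal/mol above the minimum at the product end of the path. The whole step comes out with a -36.1 kcal/mol reaction energy between the minima at the two ends of the path, in electronic energy at B3LYP-D3(BJ)/def2-SVP in the gas phase. With the geometries unchanged, a better level, ωB97M-V/def2-TZVP, gives this step a reaction energy of -44.2 kcal/mol.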